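Take `C[C:1](C)([CH2:7]C(F)(F)F)[N+:2](C)(C)[O-:6]>>C[C:1](C)=[CH:7]C(F)(F)F.C[N:2](C)[OH:6]`: what happens to this step when the group on C7 is cyclopropyl, as in `CC(C)(CC1CC1)[N+](C)(C)[O-]`, in place of trifluoromethyl?

Start with the bonds, because everything else hangs on them. H7-O6 forms, H7-C7 breaks and C1-N2 breaks, and C7-C1 gains double-bond character. Read the reactant slowly. N2 carries a formal plus charge and O6 a formal minus charge. C1 bears two methyl groups and N2, and C7 is joined to C1. O6 is tied to H7 through the chain N2, C1, C7. In the trifluoromethyl member the products are the alkene `CC(C)=CC(F)(F)F` and `CN(C)O`.

The two members differ in one group, the one on C7. That group stands directly on a reacting atom, one that gives up H7 and ends up in the new double bond to C1. Two questions are open now. What does the swap do to the barrier? And what does the transition state look like in each member?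

Let me fix the convention for the energies: the level is ωB97M-V/def2-TZVP//B3LYP-D3(BJ)/def2-SVP in the gas phase, the energies are given in electronic energy and a barrier is counted from the reactant at its lowest located minimum, unless something else is named. For the barrier itself, from the trifluoromethyl member to the cyclopropyl member the barrier in electronic energy above the reactant at its lowest located minimum at ωB97M-V/def2-TZVP//B3LYP-D3(BJ)/def2-SVP in the gas phase goes up by 5.2 kcal/mol, from 19.9 kcal/mol to 25.1 kcal/mol.

Now look inside each transition state. For this part, by bond order is meant the Wiberg bond order in the IAO basis, by charge the IAO charge, at B3LYP-D3(BJ)/def2-SVP. Begin at C7, where the group sits, with the two bonds that share H7: H7-C7 and H7-O6 are about equally far along at the transition state of the cyclopropyl member. For all three bonds of the other member, at the transition state of the trifluoromethyl member, H7-O6, H7-C7 and C1-N2 are about equally far along. How evenly do the bonds change in each case? The synchronicity at the transition state of the trifluoromethyl member, 0.98, is larger than that at the transition state of the cyclopropyl member, 0.88. Where does the transition state stand on the path? The transition state is central in both members. Several other measures can be set side by side as well, and here the two members are about the same in the mean share of their change in bond order that the three forming and breaking bonds have made, the charge on C1 and the charge on O6, all at the transition state.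

Two charges do differ, so take them one at a time. At C7, the atom that carries the group, the charge on C7 at the transition state of the trifluoromethyl member, -0.37 e, is more negative than that at the transition state of the cyclopropyl member, -0.29 e. At N2, the atom parting from C1, the charge on N2 at the transition state of the cyclopropyl member, 0.08 e, is more negative than that at the transition state of the trifluoromethyl member, 0.11 e.

Where does the step end? The reaction energy in electronic energy between the separate, relaxed molecules of the two sides at ωB97M-V/def2-TZVP//B3LYP-D3(BJ)/def2-SVP in the gas phase for the trifluoromethyl member, 3.0 kcal/mol, and that for the cyclopropyl member, 2.3 kcal/mol, are about the same.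

For a final look at the barrier, take the energies of the geometry optimisation itself: the barrier in electronic energy above the reactant at its lowest located minimum at B3LYP-D3(BJ)/def2-SVP in the gas phase for the trifluoromethyl member, 11.8 kcal/mol, is lower than that for the cyclopropyl member, 14.0 kcal/mol.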